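The forecaster reasoned at first sight that the two molecules should have no strong donor-acceptor polarization to ease their meeting. The structures in question make up this reaction: `C[N:1]=[N+:8]=[N-:6].C[C:5]#[C:4]C1CCC1>>C[n:1]1[n:8][n:6][c:4](C2CCC2)[c:5]1C`. As drawn, from left to right, this step is a 1,3-dipolar cycloaddition of an azide to an alkyne. Partner A is `C[N:1]=[N+:8]=[N-:6]`, which bears N1, N6 and N8, and partner B is `C[C:5]#[C:4]C1CCC1`, which bears C4 and C5.

What can be read off the drawing? Partner A has a methyl group on N1, and N6 stands bare at the far end, with N8 between the two. Partner B has a methyl group on C5 and a cyclobutyl ring on C4. Two bonds form, N1-C5 and N6-C4, and a five-membered ring closes.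

How high should the barrier be? The forecaster reasoned that the energy needed to bend the linear azide and alkyne toward the ring would govern it. It expected a further penalty in free energy because two molecules should combine into one here.

How long should the two forming bonds be at the transition state? The forecaster argued that both alkyne carbons carried alkyl groups of comparable character. It expected the two bonds to be nearly synchronous for that reason. It also expected N1-C5 to be the slightly longer one, since N1 was itself substituted and the cyclobutyl group should make the approach harder at that pair's neighbour. N6-C4 should be the shorter bond, with the small terminal nitrogen coming in more easily.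

Where should the transition state lie along the path? The forecaster reasoned that a strongly exergonic step should reach it early. It expected both forming bonds to be still long there against their final lengths.

Now the energies. Unless something else is named, barriers are counted from the separated molecules and given in free energy (low modes after Grimme, 1 M), in the gas phase, at ωB97M-V/def2-TZVP//B3LYP-D3(BJ)/def2-SVP. Between the two ends of the step the calculation places a -58.0 kcal/mol reaction energy at ωB97M-V/def2-TZVP//B3LYP-D3(BJ)/def2-SVP in the gas phase, in free energy (low modes after Grimme, 1 M), between the separate, relaxed molecules of the two sides. The climb on the way comes out as a barrier of 33.0 kcal/mol at ωB97M-V/def2-TZVP//B3LYP-D3(BJ)/def2-SVP in the gas phase, in free energy (low modes after Grimme, 1 M), above the separated molecules. The blind forecast of 29.5 kcal/mol for the barrier in free energy (low modes after Grimme, 1 M) above the separated molecules at ωB97M-V/def2-TZVP//B3LYP-D3(BJ)/def2-SVP in the gas phase turned out 3.5 kcal/mol too low.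

What kind of path leads over that barrier? The path runs in one stage, and the transition state carries a single imaginary frequency of 386i cm-1. Of the stretching of the two forming bonds in the imaginary mode, N1-C5 makes up 37%. Of the stretching of the two forming bonds in the imaginary mode, N6-C4 makes up 63%.

What do the two forming bonds measure at the top? The optimised structure has N1-C5 at 2.23 Å at the transition state. The forecast of 2.25 Å for N1-C5 turned out 0.02 Å too long, which counts as a hit. The same structure has N6-C4 at 2.15 Å. The forecast of 2.15 Å for N6-C4 turned out exactly right, which counts as a hit. The path ends with N1-C5 at 1.37 Å at the product end of the path and N6-C4 at 1.37 Å.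

Which pair of frontier orbitals faces each other across the closer gap? Partner A brings the HOMO of partner A at -7.0 eV at B3LYP-D3(BJ)/def2-SVP and the LUMO of partner A at -0.8 eV at B3LYP-D3(BJ)/def2-SVP. Partner B brings the HOMO of partner B at -6.7 eV at B3LYP-D3(BJ)/def2-SVP and the LUMO of partner B at 1.2 eV at B3LYP-D3(BJ)/def2-SVP. The gap from the HOMO of partner B to the LUMO of partner A at B3LYP-D3(BJ)/def2-SVP, 5.9 eV, is smaller than the gap from the HOMO of partner A to the LUMO of partner B at B3LYP-D3(BJ)/def2-SVP, 8.3 eV.

How much charge crosses between the partners? By bond order is meant the Wiberg bond order in the IAO basis, by charge the IAO charge, at B3LYP-D3(BJ)/def2-SVP. Partner A has taken up 0.05 e of charge at the transition state, and partner B has given up 0.05 e of charge at the transition state. On one end of the azide the calculation has a charge of -0.29 e on N1 at the reactant end of the path and a charge of -0.21 e on N1 at the transition state. Its alkyne counterpart has a charge of -0.07 e on C5 at the reactant end of the path and a charge of -0.02 e on C5 at the transition state.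

How far have the bonds come at the top of the climb? The two new ones stand at N1-C5 with a bond order of 0.25 and N6-C4 with a bond order of 0.30. The bonds of the old frames show N1-N8 with a bond order of 1.46, N8-N6 with a bond order of 2.08 and C5-C4 with a bond order of 2.45. N1-C5 has made 20% of its change in bond order, and N6-C4 has made 23% of its change in bond order. The two forming bonds have made 22% of their change in bond order on average. N6-C4 and N1-C5 are about equally far along at the transition state. On the position along the path, the blind forecast that the transition state would be early holds: this is an early transition state.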